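In the reactant `CN(C)C(=O)[C:2]1=[CH:9][C@@H:10]2[CH:8]=[C:4](C)[C@H:6]1[O:7][C:3]2=O`, the dimethylamide group stands on C2 and the methyl group on C4, and these two carbons flank the bridgehead C6, which carries the bridging oxygen O7. The other bridgehead, C10, carries C3, the lactone carbonyl carbon, which closes the bridge to O7. The step as drawn is `CN(C)C(=O)[C:2]1=[CH:9][C@@H:10]2[CH:8]=[C:4](C)[C@H:6]1[O:7][C:3]2=O>>CN(C)C(=O)[c:2]1[cH:6][c:4](C)[cH:8][cH:10][cH:9]1.O=[C:3]=[O:7]`. As drawn, from left to right, this step is a retro-Diels-Alder loss of carbon dioxide from the bicyclic adduct of a 2-pyrone and an alkyne.

The reactant is a single molecule: a six-membered carbon ring with two ring double bonds, spanned across its para positions by a lactone bridge of two atoms. The product side holds two molecules. One is `C[c:4]1[cH:8][cH:10][cH:9][c:2](C(=O)N(C)C)[cH:6]1`, a benzene ring that bears the dimethylamide group and the methyl group meta to each other. The other is carbon dioxide, `O=[C:3]=[O:7]`, made up of C3, O7 and the carbonyl oxygen on C3. Two bonds break, C10-C3 and C6-O7, and no bond forms between atoms that were apart in the reactant. O7-C3 rises to a double bond. C6-C2, C4-C6, C10-C8 and C10-C9 gain double-bond character as members of the benzene ring, where C9-C2 and C8-C4, drawn double in the reactant, also stand. The two stereocentres of the reactant, C6 and C10, are gone on the product side, which has none.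

Throughout this class one molecule becomes two; a reaction energy here is the product side's energy less the reactant side's, taken between the separate, relaxed molecules of the two sides; geometries, harmonic frequencies and energies are all computed at B3LYP-D3(BJ)/def2-SVP in the gas phase. This step's reaction energy: -43.3 kcal/mol in electronic energy, -45.8 kcal/mol with zero-point energy; the correction is -2.5 kcal/mol. Zero-point energy is what vibrations hold even at absolute zero; where one molecule splits, some of its vibrations turn into translation and rotation of the two parts, which takes from the product side's zero-point energy. Whatever the class, over 8,144 computed steps in which one molecule becomes two, the largest with 24 non-hydrogen atoms, -3.8 kcal/mol is the median correction, and from -5.0 kcal/mol to -2.4 kcal/mol lie four in five; without a class to go by, the estimate is the electronic reaction energy less 3.8 kcal/mol, give or take 1.4 kcal/mol. For the 367 steps counted in this class alone the correction has a median of -2.1 kcal/mol and spans -2.4 kcal/mol to -1.6 kcal/mol in four cases of five; this step's own correction lies under that range. On a further step of the class the estimate of the reaction energy with zero-point energy is its electronic reaction energy less 2.1 kcal/mol, give or take 0.5 kcal/mol, as far as that range reaches from the median; the margins told here describe the correction's spread, not the reaction energy's accuracy. On this step, by the count of molecules alone, -43.3 kcal/mol less 3.8 kcal/mol gives -47.1 kcal/mol, 1.3 kcal/mol from the computed -45.8 kcal/mol: inside the count's margin of 1.4 kcal/mol. With the class's median instead, -43.3 kcal/mol less 2.1 kcal/mol makes -45.4 kcal/mol, 0.4 kcal/mol away from the computed -45.8 kcal/mol, inside the class's margin of 0.5 kcal/mol; the nearer estimate is the class's; since the class's margin is the longer side of the class's range, a step beyond the end nearer the median can still lie inside that margin.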